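Faced with `CC(C)/[CH:2]=[N+:7](/C)[CH2-:5].Cl[C:1]#[CH:9]>>CC(C)[C@H:2]1[N:7](C)[CH2:5][C:1](Cl)=[CH:9]1`, the forecaster reasoned that the molecule on the left would have a high frontier orbital because neither of its carbon ends carried a carbonyl or cyano group. The step drawn here, read from left to right, is a 1,3-dipolar cycloaddition of an azomethine ylide to an alkyne. Partner A is `[CH2-:5]/[N+:7](C)=[CH:2]\C(C)C`, which bears C2, C5 and N7, and partner B is `[CH:9]#[C:1]Cl`, which bears C1 and C9.

Before we follow that thought any further, read the drawing with me. What has to happen? Two new bonds form, C2-C9 and C5-C1. C5 is a methylene end with a formal negative charge, and N7 carries a methyl group and a formal positive charge. C2 bears the isopropyl group, C1 bears the chlorine and C9 bears a hydrogen. On the left, C2-N7 is drawn as a double bond and C9-C1 as a triple bond. On the right, C2-N7 has dropped to a single bond and C9-C1 is a double bond inside the new ring. How many atoms does that ring hold? Five: C2, N7, C5, C1 and C9.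

Now back to the forecaster. What did it make of this pairing? It reasoned that the chlorine would lower the empty orbital of partner B somewhat. It judged that partner B would still be only a moderate acceptor. The forecaster concluded that electrons would pass mainly from partner A into partner B, and it expected a small barrier from such a pairing. It also thought that a well-bound complex of the two partners would push the barrier counted from that complex up somewhat.

And the look of the saddle point? The forecaster reasoned that two sigma bonds would replace two pi bonds, and it expected a strongly exothermic step. From that it concluded that the transition state should be early, with both forming bonds still long. Which of the two should be the shorter? The forecaster reasoned that C5 would carry most of the negative charge and no substituent, so C5-C1 should be the shorter one. It expected C2-C9 to stay the longer one because of the isopropyl group on C2.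

Now open the calculation, and begin with geometry. Take the bond to the chlorine-bearing carbon: the optimised structure has C5-C1 measuring 2.55 Å at the transition state. The forecast of 2.25 Å for C5-C1 was 0.30 Å too short. Cross over to the isopropyl side, where the same structure has C2-C9 measuring 2.70 Å. The forecast of 2.45 Å for C2-C9 was 0.25 Å too short. Where do these two bonds end up? The finished ring has C5-C1 measuring 1.50 Å at the product end of the path and C2-C9 measuring 1.51 Å.

A convention comes in here: charges are IAO charges and bond orders are Wiberg bond orders in the IAO basis, at B3LYP-D3(BJ)/def2-SVP. How far have the new bonds come at the saddle point? The computed structure carries a bond order of 0.17 for C5-C1 at the transition state and a bond order of 0.14 for C2-C9. Beside them stand the partners' own bonds, with a bond order of 1.36 for C2-N7, a bond order of 1.34 for C5-N7 and a bond order of 2.65 for C9-C1. Put as progress, C5-C1 has made 15% of its change in bond order, and C2-C9 has made 12% of its change in bond order. The two forming bonds have made 14% of their change in bond order on average. The blind forecast that the transition state would be early holds: the saddle point is early.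

What moves at this point of the path? You find a single imaginary frequency of 241i cm-1. In that mode, C5-C1 makes up 76% of the stretching of the two forming bonds in the imaginary mode, while C2-C9 makes up 24% of the stretching of the two forming bonds in the imaginary mode. C5-C1 and C2-C9 are about equally far along at the transition state, and along the path the bonds change in one stage.

Now the energies, and with them a second convention: unless the sentence names something else, read every energy as electronic energy at B3LYP-D3(BJ)/def2-TZVP on geometries from B3LYP-D3(BJ)/def2-SVP in the gas phase and every barrier as measured from the complex of the two partners. What does it cost to bend each partner into its saddle-point shape? The electronic distortion energy of partner A at B3LYP-D3(BJ)/def2-SVP in the gas phase, 3.1 kcal/mol, is smaller than that of partner B, 6.2 kcal/mol. Set against that cost is an electronic interaction energy of -12.3 kcal/mol between the two distorted partners at the transition state at B3LYP-D3(BJ)/def2-SVP in the gas phase. And the frontier orbitals of the separate partners? The gap from the HOMO of partner A to the LUMO of partner B at B3LYP-D3(BJ)/def2-SVP, 5.1 eV, is smaller than the gap from the HOMO of partner B to the LUMO of partner A at B3LYP-D3(BJ)/def2-SVP, 7.6 eV. Over the full path the calculation gives a -81.2 kcal/mol reaction energy in electronic energy between the minima at the two ends of the path at B3LYP-D3(BJ)/def2-TZVP//B3LYP-D3(BJ)/def2-SVP in the gas phase. That leaves the question of how high the climb is. The computed path has a barrier of 3.1 kcal/mol in electronic energy above the complex of the two partners at B3LYP-D3(BJ)/def2-TZVP//B3LYP-D3(BJ)/def2-SVP in the gas phase. The blind forecast of 7.0 kcal/mol for the barrier in electronic energy above the complex of the two partners at B3LYP-D3(BJ)/def2-TZVP//B3LYP-D3(BJ)/def2-SVP in the gas phase was 3.9 kcal/mol too high.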